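In the step `C[C:7](O)=[O:6].C[N:3](N)[C:8](=O)O>>C[C:7](O)([O:6][C:8](=O)O)[N:3](C)N`, two bonds have to be made, N3-C7 and C8-O6, and one has to be broken, N3-C8. By its class are meant the steps of two public data sets, computed anew, that share its pattern of bonds formed, broken and changed in order between the same elements. One reactant, `C[C:7](O)=[O:6]`, is acetic acid. Its carboxyl carbon C7 bears a methyl group, a hydroxyl group and the doubly bonded oxygen O6. The other reactant, `C[N:3](N)[C:8](=O)O`, is a carbamic acid built on a hydrazine: its nitrogen N3 bears a methyl group, an amino group and the carboxyl carbon C8, and C8 in turn bears a doubly bonded oxygen and a hydroxyl group. The reacting atoms are two carbons, one nitrogen and one oxygen, and each molecule brings two of them: N3 and C8 are joined in the one, C7 and O6 in the other. The step exchanges these partners across the two molecules. The N3-C8 bond breaks, the N3-C7 bond forms, the C8-O6 bond forms, and C7-O6 drops to a single bond. At the saddle point the reacting atoms form a ring of four atoms. Both hydroxyl groups stay on their carbons with their hydrogens, the amino group stays on N3, and the doubly bonded oxygen on C8 stays doubly bonded. Both reactants are neutral as drawn, and so is the product; the two molecules become one, with no fragment lost. In `C[C:7](O)([O:6][C:8](=O)O)[N:3](C)N`, C7 bears N3 and O6 through single bonds beside its methyl and hydroxyl groups, O6 bridges C7 and C8, and N3 bears C7 in place of C8. Geometries from B3LYP-D3(BJ)/def2-SVP; on them electronic energies in the gas phase, barriers from the separated molecules. Between M06-2X/def2-TZVP and ωB97M-V/def2-TZVP this step's barrier moves by -0.2 kcal/mol: from 40.9 kcal/mol to 40.7 kcal/mol. The class's own record, 121 steps computed alike: a median move of -1.0 kcal/mol, eight of ten from -2.4 kcal/mol to -0.1 kcal/mol: this step lies inside that span. What to allow for on a next step of this class computed alike: 1.4 kcal/mol around the barrier at M06-2X/def2-TZVP with the class's median added, as in eight of ten or more of these steps. This step's own sum, 39.9 kcal/mol, misses its barrier at ωB97M-V/def2-TZVP by 0.8 kcal/mol: within the allowance; taken as it is, the barrier at M06-2X/def2-TZVP misses that at ωB97M-V/def2-TZVP by 0.2 kcal/mol; this step is itself among the 121 steps counted.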